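In `Cl[C:9]([CH:6]=[CH2:7])=[CH2:2]` chlorine sits on C9, which is double-bonded to the methylene end C2 and single-bonded to C6; C6 carries the second methylene end, C7, through its own double bond. In `COC(=O)C[CH:4]=[O:8]` the carbonyl carbon C4 bears a hydrogen and a methylene group, and that methylene leads to the ester group; O8 is the carbonyl oxygen. The four diene carbons and the two carbonyl atoms can join into a six-membered ring, and two bonds form. Two pairings are possible. The para pairing is drawn as `Cl[C:9]([CH:6]=[CH2:7])=[CH2:2].COC(=O)C[CH:4]=[O:8]>>COC(=O)C[C@H:4]1[CH2:7][CH:6]=[C:9](Cl)[CH2:2][O:8]1`. Here C7-C4 and C2-O8 form, C4-O8 drops to a single bond, C6-C9 rises to a double bond, and C7-C6 and C9-C2 drop to a single bond. The meta pairing is drawn as `Cl[C:9]([CH:6]=[CH2:7])=[CH2:2].COC(=O)C[CH:4]=[O:8]>>COC(=O)C[C@@H:4]1[CH2:2][C:9](Cl)=[CH:6][CH2:7][O:8]1`. Here C2-C4 and C7-O8 form, C4-O8 drops to a single bond, C9-C6 rises to a double bond, and C2-C9 and C6-C7 drop to a single bond. Each pairing comes in an exo and an endo form with the same bonds: `COC(=O)C[C@H:4]1[CH2:7][CH:6]=[C:9](Cl)[CH2:2][O:8]1` of the exo para path and `COC(=O)C[C@@H:4]1[CH2:7][CH:6]=[C:9](Cl)[CH2:2][O:8]1` of the endo para path are drawn as mirror images, as are `COC(=O)C[C@@H]1CC(Cl)=CCO1` of the exo meta path and `COC(=O)C[C@H]1CC(Cl)=CCO1` of the endo meta path, but each path gives both enantiomers.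

From these structures the forecaster reasoned that donation from the diene into the carbonyl would control the addition. It reasoned that the bond to C4 would form well ahead of the bond to O8. Partial positive charge should then spread over the three diene carbons not yet engaged. With C2-C4 formed first on the meta paths, that charge would lie on C9, C6 and C7, with chlorine at a terminal position where its lone pair could donate. With C7-C4 formed first on the para paths, it would lie on C6, C9 and C2, with chlorine at the centre where only inductive withdrawal would remain. The forecaster expected that the meta paths would therefore have the lower barriers by a clear margin. The forecaster thought that the methylene between the aldehyde carbon and the ester group would leave an endo arrangement little reward. It expected that the exo approach would be slightly favoured in each pair, with a gap small beside the one between meta and para. The forecaster judged that the barriers should rise from exo meta through endo meta and exo para to endo para.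

The level is ωB97M-V/def2-TZVP//B3LYP-D3(BJ)/def2-SVP in the gas phase, the energies are given in electronic energy and a barrier is counted from the separated molecules, unless something else is named. The blind forecast that the barriers would rise in the order the exo meta path, the endo meta path, the exo para path and the endo para path holds as far as the calculation tells them apart: in rising order of the barrier in electronic energy above the separated molecules at ωB97M-V/def2-TZVP//B3LYP-D3(BJ)/def2-SVP in the gas phase: the endo meta path, 21.3 kcal/mol, and the exo meta path, 22.3 kcal/mol, about the same; the endo para path, 24.6 kcal/mol, and the exo para path, 25.2 kcal/mol, about the same.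

Charges are IAO charges and bond orders are Wiberg bond orders in the IAO basis, at B3LYP-D3(BJ)/def2-SVP. The two new bonds of the para pairing stand at 2.05 Å for C7-C4 and 2.03 Å for C2-O8 at the transition state of the exo para path and at 2.04 Å for C7-C4 and 2.00 Å for C2-O8 at the transition state of the endo para path. The meta pairing has 2.02 Å for C2-C4 and 2.08 Å for C7-O8 at the transition state of the exo meta path and 2.03 Å for C2-C4 and 2.04 Å for C7-O8 at the transition state of the endo meta path. The transition state is central in all four paths. On the balance of the two new bonds, C2-C4 is further along than C7-O8 at the transition state of the exo meta path. The carbonyl oxygen carries -0.44 e on O8 at the transition state of the exo para path and -0.46 e on O8 at the transition state of the exo meta path. The saddle points of the two remaining paths place -0.43 e on O8 at the transition state of the endo para path and -0.45 e on O8 at the transition state of the endo meta path on the same atom.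

Turning to the two meta paths, the barrier in electronic energy above the separated molecules at ωB97M-V/def2-TZVP//B3LYP-D3(BJ)/def2-SVP in the gas phase of the exo meta path and that of the endo meta path lie 1.0 kcal/mol apart, which counts as about the same. The endo meta path and the exo meta path lie too close to name a winner. Across the pairings, the barrier in electronic energy above the separated molecules at ωB97M-V/def2-TZVP//B3LYP-D3(BJ)/def2-SVP in the gas phase of the endo meta path lies 3.3 kcal/mol below that of the endo para path. The barrier in electronic energy above the separated molecules at ωB97M-V/def2-TZVP//B3LYP-D3(BJ)/def2-SVP in the gas phase of the exo para path lies 3.9 kcal/mol above that of the endo meta path. The four barriers span a range of 3.9 kcal/mol between the lowest and the highest value of the barrier in electronic energy above the separated molecules at ωB97M-V/def2-TZVP//B3LYP-D3(BJ)/def2-SVP in the gas phase in the series. For the ring products themselves, in rising order of the reaction energy in electronic energy between the separate, relaxed molecules of the two sides at ωB97M-V/def2-TZVP//B3LYP-D3(BJ)/def2-SVP in the gas phase: the endo para path, -30.3 kcal/mol, and the exo para path, -30.3 kcal/mol, and the endo meta path, -29.6 kcal/mol, and the exo meta path, -29.6 kcal/mol, about the same.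

A second set of barriers comes from the level used for the geometries. It contains a barrier of 15.6 kcal/mol in electronic energy above the separated molecules at B3LYP-D3(BJ)/def2-SVP in the gas phase on the exo meta path. Beside this stands a barrier of 15.3 kcal/mol in electronic energy above the separated molecules at B3LYP-D3(BJ)/def2-SVP in the gas phase on the endo meta path. The para pairing has a barrier of 18.4 kcal/mol in electronic energy above the separated molecules at B3LYP-D3(BJ)/def2-SVP in the gas phase on the exo para path. Its other member comes to a barrier of 18.7 kcal/mol in electronic energy above the separated molecules at B3LYP-D3(BJ)/def2-SVP in the gas phase on the endo para path.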